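`COC[C:4]#[C:3][CH2:2][B:5]1OCCO1.FC(F)(F)[CH:1]=[O:9]`

The ring in which the bonds change has six atoms, C4, C3, C2, B5, O9 and C1, and the drawn reaction shows where each one sits: `COC[C:4]#[C:3][CH2:2][B:5]1OCCO1.FC(F)(F)[CH:1]=[O:9]>>COC[C:4](=[C:3]=[CH2:2])[C@H:1](C(F)(F)F)[O:9][B:5]1OCCO1`. As drawn, from left to right, this step is a propargylboration of an aldehyde, in which the far end of the triple bond takes the carbonyl carbon over a ring of six. Reading the drawing: C4-C1 and B5-O9 are the two new bonds, and C2-B5 breaks. O9-C1 drops to a single bond, C3-C2 rises to a double bond, and the triple bond C4-C3 ends up as a double bond. The boron ring, the trifluoromethyl group and the methoxymethyl group come through unchanged.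

So there is one saddle point to think about and several things to settle. How high is it? In which kind of energy is that height quoted? From which starting point is it counted, given that two molecules come in and may first sit together as a complex?

The word barrier needs a convention before any number: unless something else is named, an energy here is an electronic energy at ωB97M-V/def2-TZVP on geometries from B3LYP-D3(BJ)/def2-SVP in the gas phase and a barrier is counted from the separated molecules. On that footing the calculation gives a barrier of 4.2 kcal/mol in electronic energy above the separated molecules at ωB97M-V/def2-TZVP//B3LYP-D3(BJ)/def2-SVP in the gas phase.

Now a walk along the kinds of energy, keeping the separated molecules as zero. Zero-point energy comes in next, with a barrier of 5.7 kcal/mol in electronic energy with zero-point energy above the separated molecules at ωB97M-V/def2-TZVP//B3LYP-D3(BJ)/def2-SVP in the gas phase. Enthalpy is the next stop, where the calculation has a barrier of 4.5 kcal/mol in enthalpy above the separated molecules at ωB97M-V/def2-TZVP//B3LYP-D3(BJ)/def2-SVP in the gas phase.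

Next is the activation quantity that enters the rate constant of transition state theory: the gap between the saddle point and the starting state with thermal and entropic terms counted in. The plain harmonic treatment gives a barrier of 21.9 kcal/mol in free energy (harmonic, 1 atm) above the separated molecules at ωB97M-V/def2-TZVP//B3LYP-D3(BJ)/def2-SVP in the gas phase. With low modes handled after Grimme, the saddle point carries a barrier of 21.4 kcal/mol in free energy (low modes after Grimme, 1 atm) above the separated molecules at ωB97M-V/def2-TZVP//B3LYP-D3(BJ)/def2-SVP in the gas phase. Back to harmonic and over to the other standard state, the entry is a barrier of 20.0 kcal/mol in free energy (harmonic, 1 M) above the separated molecules at ωB97M-V/def2-TZVP//B3LYP-D3(BJ)/def2-SVP in the gas phase. With both switches in place, I note a barrier of 19.5 kcal/mol in free energy (low modes after Grimme, 1 M) above the separated molecules at ωB97M-V/def2-TZVP//B3LYP-D3(BJ)/def2-SVP in the gas phase.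

Everything so far hangs on the separated molecules as zero. The other zero is the complex that the two partners form. Counted from that complex, the calculation has a barrier of 14.0 kcal/mol in electronic energy above the complex of the two partners at ωB97M-V/def2-TZVP//B3LYP-D3(BJ)/def2-SVP in the gas phase. The free-energy entry from the same zero is a barrier of 17.4 kcal/mol in free energy (harmonic, 1 M) above the complex of the two partners at ωB97M-V/def2-TZVP//B3LYP-D3(BJ)/def2-SVP in the gas phase. How far apart do the two zeros lie? Counted from the complex of the two partners the barrier in electronic energy at B3LYP-D3(BJ)/def2-SVP in the gas phase is 14.8 kcal/mol higher than counted from the separated molecules. Keep basis-set superposition in mind: with a double-zeta basis, partners that sit close use each other's basis functions, so the complex and the saddle point both come out a few kcal/mol too low relative to the separated molecules.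

Where does the step lead? The path has a reaction energy of -40.4 kcal/mol in electronic energy between the minima at the two ends of the path at B3LYP-D3(BJ)/def2-SVP in the gas phase. The step has a reaction energy of -40.2 kcal/mol in electronic energy between the minima at the two ends of the path at ωB97M-V/def2-TZVP//B3LYP-D3(BJ)/def2-SVP in the gas phase.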